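Which bonds have to be made and broken in `CS[C:1](=[S:4])[O:6][c:9]1cccc(Oc2ccccc2)c1>>CS[C:1]([S:4][c:9]1cccc(Oc2ccccc2)c1)=[O:6]`?

C9-S4 has to be made, and C9-O6 has to be broken. The step drawn here, read from left to right, is a 1,3 shift of an aryl group from oxygen to sulfur in O-aryl thiono compounds.

Take the left-hand molecule. It is a dithiocarbonate ester in its thiono form. C1 carries a double bond to S4, a single bond to O6, and a single bond to a sulfur atom that bears a methyl group. S4 is terminal here, bonded to C1 alone, while O6 links C1 to C9. C9 is a carbon of a benzene ring; it bears no hydrogen, and its two remaining bonds run to ring carbons. That ring also carries a phenoxy group, meta to C9. The phenoxy group holds a second benzene ring, joined through an ether oxygen, and that oxygen is a different atom from O6.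

Now the right-hand molecule, an isomer of the first. It is again a dithiocarbonate ester, this time with a carbonyl group at C1. O6 is the terminal atom on this side, bonded to C1 alone, and S4 has two neighbours, C1 and C9. O6-C1 rises to a double bond, and C1-S4 drops to a single bond. S4 and O6 stand on C1 in each molecule, so the aryl group starts and ends on two neighbours of one carbon.

The energies are electronic, in the gas phase; reaction energies are differences between the reactant and the product, each at its lowest located minimum; the two levels differ in how the energy is computed, not in the structures: the geometries are those of B3LYP-D3(BJ)/def2-SVP. The reaction energy of this step is -13.6 kcal/mol at M06-2X/def2-TZVP, -14.8 kcal/mol at ωB97M-V/def2-TZVP; the shift is -1.2 kcal/mol. Within the class, over 253 counted steps, the same change of level shifts the reaction energy by -1.2 kcal/mol in the median, by -1.5 kcal/mol to -1.1 kcal/mol in eight of ten; this step is among those counted and lies inside that span. For a further step in this class, its reaction energy at M06-2X/def2-TZVP less 1.2 kcal/mol stands for the one at ωB97M-V/def2-TZVP; 0.3 kcal/mol is the margin (how far that span reaches from its median); the margin tells how well the one level can stand in for the other in this class, not how accurate either is. Worked on this step, -13.6 kcal/mol less 1.2 kcal/mol makes -14.8 kcal/mol: the value at ωB97M-V/def2-TZVP, to the tenth; the rule aside, 1.2 kcal/mol separates the value at M06-2X/def2-TZVP from the value at ωB97M-V/def2-TZVP.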